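`CO/[CH:6]=[CH:2]/[CH:8]=[CH2:3].CO/[CH:4]=[CH:1]/[N+](=O)[O-]`

The ring to keep an eye on has six atoms, C3, C8, C2, C6, C4 and C1 in that order around, and it comes from this reaction: `CO/[CH:6]=[CH:2]/[CH:8]=[CH2:3].CO/[CH:4]=[CH:1]/[N+](=O)[O-]>>CO[C@H:6]1[CH:2]=[CH:8][CH2:3][C@H:1]([N+](=O)[O-])[C@H:4]1OC`. Four of those atoms belong to the diene, an open chain of C6, C2, C8 and C3 with a double bond at each end. C6 carries a methoxy group and C3 is a methylene end. The other two belong to the dienophile, whose double bond joins C4 and C1; C4 carries a methoxy group and C1 a nitro group. C3-C1 forms, tying the methylene end to the nitro-bearing carbon, and C6-C4 forms, tying the two methoxy-bearing carbons to each other. In the same step C1-C4, C2-C6 and C3-C8 each drop to a single bond, and C8-C2 rises to a double bond. No bond breaks outright. What is new in the product is a ring of six carbons with methoxy groups on neighbouring atoms. The path taken here is the exo one, with nitro as the reference group.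

This reaction's class has a card (the numbers of one class's reactions, counted together), which rests on 36 reactions of our own computing; each is, as drawn, a Diels-Alder reaction; all of them pair a 1-substituted open-chain diene with an (E)-1,2-disubstituted alkene; the card takes, of each reaction, the path that puts the dienophile's carbonyl, cyano or nitro group on its double bond exo (away from the diene's inner carbons) and places the carbon that bears it 1,3 to the diene's substituted carbon on the new ring; each holds 12 to 16 non-hydrogen atoms in all. A barrier counts from the separated molecules; all energies are electronic, at ωB97M-V/def2-TZVP//B3LYP-D3(BJ)/def2-SVP in the gas phase. From 15.5 kcal/mol to 21.2 kcal/mol run the middle eight tenths of the card's barriers; the median of all is 18.3 kcal/mol. Tried on its own members, each left out in turn, the median of the others misses the calculated barrier by 1.9 kcal/mol on the mean; 58% of these estimates lie within two kcal/mol. For this reaction, left out of the count, the card says 18.2 kcal/mol. 21.1 kcal/mol is the barrier from this reaction's own calculation. Among the card's barriers this one lies at the upper edge of the span that holds eight of ten, within 0.1 kcal/mol of that end. Estimate and calculation lie 2.9 kcal/mol apart, the estimate too low; on the mean the card errs by 1.9 kcal/mol, so this miss is the larger. Of the two forming bonds the card counts, in each reaction, the shorter and the longer; at the saddle point, for the shorter forming bond (C3-C1 here) the card's middle eight tenths run from 2.11 Å to 2.21 Å, the card's estimate is 2.15 Å, the calculated length 2.18 Å; for the longer forming bond (C6-C4 here) the card's middle eight tenths run from 2.24 Å to 2.40 Å, the card's estimate is 2.33 Å, the calculated length 2.22 Å.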